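Notes to self on the fragmentation of `[H]/N=C(/C/C(CO)=N\[H])C(=O)O`. The forecaster's first thought was that this should be a fragmentation and a ring closure rolled into a single event, something like a retro-ene process that would end in a three-membered ring.

What the drawing says, with labels: `[H]/N=[C:8](\C/[C:9](C(=O)O)=[N:2]/[H])[CH2:3][OH:6]>>[O:6]=[CH2:3].[H]/N=[C:8]1\C[C:9]1(C(=O)O)[NH2:2]`. C3 is the hydroxymethyl carbon, attached to the imine carbon C8. C9 is the other imine carbon, it carries the carboxylic acid group and the nitrogen N2, and a methylene group sits between C8 and C9. C3-C8 breaks and O6-H6 breaks, which releases C3 and O6 as formaldehyde, `[CH2:3]=[O:6]`. C9-C8 forms, so a ring of three carbons closes, and N2-H6 forms, which leaves an amino group on C9 in `[H]/N=C1\CC1(N)C(=O)O`. The reacting atoms make a ring of six in the transition state.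

Now the forecaster's reasoning toward its guesses. The forecaster argued that the barrier should be large, on the mistaken premise that a carbon-carbon single bond would have to be given up with only a carbonyl group as compensation, when in fact a new carbon-carbon single bond, C9-C8, also forms. It reasoned that closing a three-membered ring would add to the cost, and that the hydrogen would have to cross a tightly arranged cyclic array from oxygen to nitrogen. The forecaster thought the acid group and the imine on C8 might help a bit, but it reasoned that neither would offset the cost of the small ring. The forecaster expected the product to lie above the reactant, so it expected a transition state shifted toward the product side. From that it guessed that the carbon-carbon bond to the leaving carbon would already be stretched there, and that the new bond from nitrogen to hydrogen would be largely made, with the proton past the midpoint of its trip.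

On to the calculation, geometry to begin with. The saddle point has C9-C8 at 1.90 Å and N2-H6 at 1.04 Å and C3-C8 at 2.09 Å and O6-H6 at 1.64 Å at the transition state. For reference, the calculation gives C3-C8 measuring 1.53 Å at the reactant end of the path and O6-H6 measuring 0.98 Å. The hydrogen's destination is N2-H6 measuring 1.02 Å at the product end of the path.

How far along is each bond? A convention is needed here: charges are IAO charges and bond orders are Wiberg bond orders in the IAO basis, at B3LYP-D3(BJ)/def2-SVP. For the hydrogen transfer, O6-H6 stands at 89% of its change in bond order at the transition state, and N2-H6 stands at 87% of its change in bond order. For the carbon skeleton, C3-C8 stands at 61% of its change in bond order, and C9-C8 stands at 45% of its change in bond order. As for the overall picture, the four forming and breaking bonds have made 70% of their change in bond order on average. On the shape of the path, along the path the bonds change in one stage.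

Then the energies, with their convention: unless something else is named, an energy here is an electronic energy at M06-2X/def2-TZVP on geometries from B3LYP-D3(BJ)/def2-SVP in the gas phase, and a barrier is counted from the minimum at the reactant end of the path. The calculation gives a reaction energy of 35.9 kcal/mol in electronic energy between the minima at the two ends of the path at M06-2X/def2-TZVP//B3LYP-D3(BJ)/def2-SVP in the gas phase. The climb to the saddle point comes out as a barrier of 75.9 kcal/mol in electronic energy above the minimum at the reactant end of the path at M06-2X/def2-TZVP//B3LYP-D3(BJ)/def2-SVP in the gas phase.

Item by item now. On the position of the saddle point: the blind forecast that the transition state would be late holds: the transition state is late. On the breaking carbon-carbon bond: the blind forecast of 2.15 Å for C3-C8 at the transition state came out 0.06 Å too long, which counts as a hit. On the bond from nitrogen to hydrogen: the forecast of 1.25 Å for N2-H6 came out 0.21 Å too long. On the barrier: the blind forecast of 55.0 kcal/mol for the barrier in electronic energy above the minimum at the reactant end of the path at M06-2X/def2-TZVP//B3LYP-D3(BJ)/def2-SVP in the gas phase came out 20.9 kcal/mol too low.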